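`[CH2:7]=[N+:2]=[N-:8].O=[N+]([O-])/[CH:1]=[CH:9]/C1CC1>>O=[N+]([O-])[C@@H:1]1[N:8]=[N:2][CH2:7][C@H:9]1C1CC1`

`[CH2:7]=[N+:2]=[N-:8].CC/[CH:9]=[CH:1]/[N+](=O)[O-]>>CC[C@H:9]1[CH2:7][N:2]=[N:8][C@@H:1]1[N+](=O)[O-]`

Each of the two reactions drawn here, read from left to right, is a 1,3-dipolar cycloaddition of a diazo compound to an alkene.

Both the cyclopropyl member and the ethyl member start from the same diazomethane, a chain of three atoms: the methylene carbon C7, the central nitrogen N2 and the terminal nitrogen N8. The partner in each is a nitroalkene, with the double bond C9-C1 and the nitro group sitting on C1. Two bonds form in each reaction: C7-C9 and N8-C1. C7-N2 drops to a single bond, and C9-C1 drops to a single bond. No bond is drawn as breaking, so every atom of the starting molecules ends up in the product. The one change between the reactions is the group on C9. In the cyclopropyl member, C9 carries a three-membered carbon ring, joined through one of its ring carbons; in the ethyl member, C9 carries a two-carbon chain. In each case the group stands directly on a carbon that takes up a new bond, C7-C9. The products are five-membered rings built from C1, N8, N2, C7 and C9, with N2 and N8 joined by a double bond. The nitro group stays on C1, and C9 keeps its group.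

One set of geometries, from B3LYP-D3(BJ)/def2-SVP, serves both kinds of energy, and the harmonic frequencies come from there too; for either member a barrier is the height above the separated molecules; the level B3LYP-D3(BJ)/def2-SVP and the gas phase apply to every barrier here; no lower barrier is named where the two lie within 1.0 kcal/mol; 298.15 K and 1 atm, ideal gas, are the conditions of the free energies; the free energy, unlike the electronic energy, counts that two separate molecules give up free motion to reach one saddle point.

For the cyclopropyl member the barrier in electronic energy is 8.0 kcal/mol, for the ethyl member it is 7.1 kcal/mol; with 0.9 kcal/mol between the two, the barriers are too close to call.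

In free energy the barrier is 21.7 kcal/mol for the cyclopropyl member and 20.6 kcal/mol for the ethyl member, a gap of 1.1 kcal/mol with the ethyl member as the lower.

Going from electronic energy to free energy, the barrier of the cyclopropyl member moves by +13.7 kcal/mol, that of the ethyl member by +13.5 kcal/mol; with its sign, as the ethyl member's barrier less the cyclopropyl member's, the gap reads -0.9 kcal/mol and then -1.1 kcal/mol: a move of 0.2 kcal/mol.

Taking the counted pairs of the class together, 124 pairs of 143 reactions, the sizes of the moves have these medians: 13.7 kcal/mol for a barrier, 0.5 kcal/mol for a gap; for eight of ten gaps the move is 1.0 kcal/mol or less; taken over the 103 pairs whose gap is called in electronic energy: the same order in free energy in 100, the other order in none, too close to call in 3; this pair is one of those counted.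

Should a further pair of this class come up, the gap in free energy is estimated as the gap in electronic energy, plus or minus 1.0 kcal/mol in eight cases of ten; a barrier by itself moves by 13.7 kcal/mol in the median, at least twice as far as a gap (0.5 kcal/mol); the 1.0 kcal/mol comes from the spread of the gaps' moves and says nothing of the error of the harmonic treatment.

With 0.2 kcal/mol, the move of this pair's gap lies within the allowance of 1.0 kcal/mol; too close to call in electronic energy, the pair's order is called in free energy: the ethyl member has the lower barrier.

How often such an estimate holds was counted on some computed cases of the class; for further cases it may hold less often.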